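`C/[N+:8]([O-:3])=[CH:7]/c1ccc(Cl)cc1.C[C:4]#[C:1]CC#N`

The ring to watch has five atoms, C7, N8, O3, C4 and C1, and all five carry their labels in the reaction as drawn: `C/[N+:8]([O-:3])=[CH:7]/c1ccc(Cl)cc1.C[C:4]#[C:1]CC#N>>C[N:8]1[O:3][C:4](C)=[C:1](CC#N)[C@H:7]1c1ccc(Cl)cc1`. Three of them come from the nitrone on the left. There C7 holds a hydrogen and the chlorophenyl ring and is double-bonded to N8, N8 carries a methyl group and a formal plus charge, and O3 is bonded to N8 with a formal minus charge. The other two come from the alkyne, where C4 bears a methyl group, C1 bears a methylene with the cyano group on it, and a triple bond joins the pair.

Reading the right-hand side, two bonds form, C7-C1 and O3-C4, and they close the ring. C7-N8 drops to a single bond. C1-C4 is drawn triple on the left and double on the right. N8 and O3 stay joined, and neither carries a formal charge in the drawn ring. The methyl group on C4, the cyano-bearing arm on C1 and the chlorophenyl ring on C7 all stay on their atoms.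

As drawn, from left to right, this step is a 1,3-dipolar cycloaddition of a nitrone to an alkyne.

A chemist planning around this scheme wants to know how far apart the reacting atoms stand, how high the climb is and what the step pays back. What follows is electronic energy at B3LYP-D3(BJ)/def2-SVP in the gas phase, with each barrier counted from the complex of the two partners, wherever nothing else is named. Here charges are IAO charges and bond orders are Wiberg bond orders in the IAO basis.

How far apart do C7 and C1, and O3 and C4, stand near the start of the stretch? The point at 3% of the stretch of the path in which the bonds change has an electronic energy at B3LYP-D3(BJ)/def2-SVP in the gas phase of 11.1 kcal/mol above the complex of the two partners, with 2.67 Å for C7-C1 (bond order 0.05), 2.45 Å for O3-C4 (0.07).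

How high is the climb? The climb comes out as a barrier of 21.2 kcal/mol at B3LYP-D3(BJ)/def2-SVP in the gas phase, in electronic energy, above the complex of the two partners, next to a barrier of 23.0 kcal/mol at ωB97M-V/def2-TZVP//B3LYP-D3(BJ)/def2-SVP in the gas phase, in electronic energy, above the complex of the two partners.

Where on the stretch does the transition state lie? The transition state lies at 42% of the stretch of the path in which the bonds change.

And how far have the bond changes come at that point? Judged by how far the bond changes have come at the transition state, 33% on average (under 40% early, over 60% late), the transition state is early; the per cent of the stretch says where it lies on the way, which is another measure. The path runs in one stage.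

How do C7-C1 and O3-C4 stand once the barrier is passed? The point at 76% of the stretch of the path in which the bonds change has an electronic energy at B3LYP-D3(BJ)/def2-SVP in the gas phase of 0.3 kcal/mol below the complex of the two partners, with 1.79 Å for C7-C1 (bond order 0.79), 1.67 Å for O3-C4 (0.78).

From the point at 76% of that stretch the energy has 34.6 kcal/mol yet to fall to the minimum at the product end of the path. The step has a -34.9 kcal/mol reaction energy at B3LYP-D3(BJ)/def2-SVP in the gas phase, in electronic energy, between the minima at the two ends of the path.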